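`CO[C:5](=[O:7])[N-:8][N+:2]#[C:4]c1ccc([N+](=O)[O-])cc1`

Which groups sit on the reacting atoms? You can read it off the drawing: C4 bears a para-nitrophenyl group and C5 bears a methoxy group, in `CO[C:5](=[O:7])[N-:8][N+:2]#[C:4]c1ccc([N+](=O)[O-])cc1>>CO[c:5]1[o:7][c:4](-c2ccc([N+](=O)[O-])cc2)[n:2][n:8]1`. The step drawn here, read from left to right, is a ring closure of an N-acyl nitrile imine to a 1,3,4-oxadiazole. The ring closes through the carbonyl oxygen of the alkoxycarbonyl group on nitrogen, not through that group's alkoxy oxygen.

What is the molecule on the left? It is an open chain of five atoms, O7, C5, N8, N2 and C4, with the para-nitrophenyl group at one end. C5 is a carbonyl carbon, with O7 as its doubly bound oxygen. N8 carries a formal negative charge, N2 carries a formal positive charge, and N2 is tied to C4 by a triple bond. O7 and C4 are the two ends of that chain. What stands on the right? Again a single molecule, and it holds a new five-membered ring. How many molecules is that on each side? One on the left and one on the right.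

Which bond is new? C4-O7 forms, and it is the one new bond of the drawing. Which bonds are gone? None is lost outright. Write the new ring with localised double bonds and you can read off the rest. C4-N2 drops to a double bond. N8-C5 rises to a double bond. C5-O7 drops to a single bond. And the formal charges on N8 and N2? On the right, both are gone.

In this class one molecule becomes another; the two reaction energies told here are taken between the reactant and the product, each at its lowest located minimum, as the product side's energy less the reactant side's; geometries, harmonic frequencies and energies are all computed at B3LYP-D3(BJ)/def2-SVP in the gas phase; each species counts as an ideal gas at 1 atm, 298.15 K. This step's reaction energy is -23.1 kcal/mol in electronic energy and -19.5 kcal/mol in free energy: a correction of +3.6 kcal/mol. The correction splits into +0.7 kcal/mol from zero-point energy and thermal enthalpy and +2.9 kcal/mol from the entropy term. For the 14,077 computed steps of whatever class in which one molecule becomes another, the largest with 26 non-hydrogen atoms, the median of the corrections is 0.0 kcal/mol and four in five fall between -1.7 kcal/mol and +2.8 kcal/mol; where no class is known, nothing is added to the electronic reaction energy; keep a margin of 2.8 kcal/mol. Among 134 counted steps of this class the median correction is +3.7 kcal/mol; +3.3 kcal/mol to +4.4 kcal/mol holds four in five; the step told here stands inside that range. The reaction energy in free energy of a further step of this class is estimated by its electronic reaction energy plus 3.7 kcal/mol, the margin being 0.7 kcal/mol, that range's farthest reach from its median; neither margin says how accurate a reaction energy is at this level: each measures the spread of the correction. Here the rule by the count of molecules leaves -23.1 kcal/mol as it stands, and the calculation gives -19.5 kcal/mol: a gap of 3.6 kcal/mol, outside that rule's margin of 2.8 kcal/mol. The class's rule on this step: -23.1 kcal/mol plus 3.7 kcal/mol gives -19.4 kcal/mol, 0.1 kcal/mol from the computed -19.5 kcal/mol, inside the class's margin of 0.7 kcal/mol; the nearer estimate is the class's. On the same geometries the more reliable ωB97M-V/def2-TZVP gives this step an electronic reaction energy of -32.3 kcal/mol.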